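`C/[CH:5]=[CH:9]/[CH:2]=[CH2:6].C[N:8]=[O:1]>>C[C@H:5]1[CH:9]=[CH:2][CH2:6][N:8](C)[O:1]1`

`[CH2:6]=[CH:2][CH:9]=[CH2:5].C[N:8]=[O:1]>>C[N:8]1[CH2:6][CH:2]=[CH:9][CH2:5][O:1]1`

One class holds both reactions shown: taken from left to right as drawn, either one is a hetero-Diels-Alder reaction of a diene with a heterodienophile.

The single change between the two structures is the group on C5: the methyl member carries a methyl group there, and the hydrogen member a hydrogen atom. On the left-hand side of each reaction stand an open-chain diene, with double bonds C9-C5 and C6-C2, and nitrosomethane, with its double bond N8-O1 and a methyl group on N8. On the right-hand side stands one molecule, a ring of six atoms running O1, C5, C9, C2, C6, N8. In both reactions two bonds form, C6-N8 and C5-O1. C9-C5, C6-C2 and N8-O1 each drop to a single bond, and C2-C9 rises to a double bond. C5 is an atom whose bonds change: the varied group sits on it on the left-hand side, at one end of the diene, and on the right-hand side, on the ring carbon bonded to O1.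

Lower means more negative or less positive, and a lower member is named only where the two differ by more than 1.0 kcal/mol; neither the kind of energy nor the medium changes: each number is an electronic reaction energy in the gas phase; either member's reaction energy is a difference between the separate, relaxed molecules of the two sides: right-hand side less left-hand side; structures are not part of the comparison: reactants and products are those optimised at B3LYP-D3(BJ)/def2-SVP for both levels.

Taken at M06-2X/def2-TZVP, the reaction energy is -37.5 kcal/mol in the methyl member's case and -36.9 kcal/mol in the hydrogen member's; neither is named as the lower, since 0.6 kcal/mol is too close to call.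

The methyl member has a reaction energy of -36.4 kcal/mol at ωB97M-V/def2-TZVP, the hydrogen member one of -35.2 kcal/mol; the two differ by 1.2 kcal/mol, with the methyl member the lower.

The difference, the hydrogen member's reaction energy less the methyl member's, is what a formal exchange would cost or give: the hydrogen member's reaction forwards together with the methyl member's backwards.

Putting ωB97M-V/def2-TZVP in place of M06-2X/def2-TZVP shifts the methyl member's reaction energy by +1.1 kcal/mol and the hydrogen member's by +1.7 kcal/mol; with its sign, the difference is +0.6 kcal/mol before and +1.2 kcal/mol after the change, 0.6 kcal/mol apart.

For this class the count runs over 527 pairs, which draw on 530 reactions: signs aside, the median is 0.7 kcal/mol for a reaction energy's shift and 0.2 kcal/mol for a difference's change, and 0.5 kcal/mol bounds the change in eight pairs out of ten; a lower member is named at M06-2X/def2-TZVP in 373 pairs; at ωB97M-V/def2-TZVP that member stays lower in 354, gives way in none, and the call is too close in 19; the pairs counted for the class include this pair.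

Looking ahead to the next pair of this class, take the difference as it stands at M06-2X/def2-TZVP and use that value at ωB97M-V/def2-TZVP: eight pairs out of ten stay within 0.5 kcal/mol; of the 373 ranked pairs the ranking survives in 354; for a single reaction energy the median shift is 0.7 kcal/mol: at least twice a difference's 0.2 kcal/mol; the 0.5 kcal/mol reflects how the differences scatter, not how accurate either level is.

For this pair the rule is off by 0.6 kcal/mol, a miss outside the 0.5 kcal/mol that covers eight pairs in ten; at M06-2X/def2-TZVP no lower member can be named, while at ωB97M-V/def2-TZVP the methyl member lies lower.

How often such an estimate holds was counted on some computed cases of the class; for further cases it may hold less often.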